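`CC/[CH:9]=[N+:6](/C)[CH2-:5].CO[C:1]#[CH:3]>>CC[C@H:9]1[N:6](C)[CH2:5][CH:3]=[C:1]1OC`

`CC/[CH:9]=[N+:6](/C)[CH2-:5].CS[C:1]#[CH:3]>>CC[C@@H:9]1[N:6](C)[CH2:5][CH:3]=[C:1]1SC`

The two reactions shown share their class: either one, taken from left to right as drawn, is a 1,3-dipolar cycloaddition of an azomethine ylide to an alkyne.

The methoxy member and the methylthio member start from one and the same azomethine ylide, in which the methyl-bearing nitrogen N6 stands between C9, which carries an ethyl group, and the methylene end C5. As drawn, C9-N6 is a double bond, N6 has a positive formal charge and C5 a negative one. The second molecule on each left-hand side is a terminal alkyne, with the triple bond C1-C3 and the varied group on C1. Each right-hand side is one molecule with a ring of five atoms: N6, C5, C3, C1 and C9. For both members, C9-C1 forms and C5-C3 forms, and no bond is gone outright. C9-N6 drops to a single bond, C1-C3 drops to a double bond, and the formal charges on N6 and C5 are gone. The one group that is changed is the substituent on C1: a methoxy group, joined through oxygen, in the methoxy member, and a methylthio group, joined through sulfur, in the methylthio member. On the left-hand side it sits on the alkyne carbon C1; on the right-hand side it sits on that same atom, now a ring carbon bonded to C9. On each side, the group therefore stands directly on an atom whose bonds change.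

The same structures, those optimised at B3LYP-D3(BJ)/def2-SVP, are used at both levels; lower means further towards the negative; at 1.0 kcal/mol or less apart, two reaction energies are too close to call; both reaction energies are defined alike: the difference between the separate, relaxed molecules of the two sides, with the left-hand side subtracted; gas phase and electronic energy are common to the four reaction energies.

Taken at B3LYP/def2-SVP, the reaction energy is -88.7 kcal/mol in the methoxy member's case and -79.8 kcal/mol in the methylthio member's; the two differ by 8.9 kcal/mol, with the methoxy member the lower.

The methoxy member's reaction energy at B3LYP-D3(BJ)/def2-SVP amounts to -96.1 kcal/mol, the methylthio member's to -88.8 kcal/mol; the methoxy member's reaction energy is the lower of the two, by 7.3 kcal/mol.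

The methylthio member's reaction energy less the methoxy member's equals the energy of an exchange on paper, in which the methylthio member's reaction runs forwards and the methoxy member's backwards.

On going from B3LYP/def2-SVP to B3LYP-D3(BJ)/def2-SVP the reaction energy of the methoxy member shifts by -7.4 kcal/mol, the one of the methylthio member by -9.0 kcal/mol: the difference goes from +8.9 kcal/mol to +7.3 kcal/mol, a change of 1.6 kcal/mol.

Within the class (876 counted pairs from 582 reactions), one reaction energy shifts by 7.5 kcal/mol and a pair's difference by 0.6 kcal/mol (median sizes); in eight pairs out of ten the difference changes by 1.2 kcal/mol at most; a lower member is named at B3LYP/def2-SVP in 784 pairs; at B3LYP-D3(BJ)/def2-SVP that member stays lower in 755, gives way in none, and the call is too close in 29; this pair was itself counted for the class.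

For one more pair from the class, take the difference as it stands at B3LYP/def2-SVP and use that value at B3LYP-D3(BJ)/def2-SVP: eight pairs out of ten stay within 1.2 kcal/mol; the lower member stays the lower in 755 of 784 pairs that can be ranked; one reaction energy alone shifts by 7.5 kcal/mol in the median, at least double the 0.6 kcal/mol of a difference; the accuracy of either level is not what these counts test.

In this pair the difference changes by 1.6 kcal/mol, outside the rule's 1.2 kcal/mol; the methoxy member stays the lower member, at B3LYP/def2-SVP and at B3LYP-D3(BJ)/def2-SVP.

How often such an estimate holds was counted on some computed cases of the class; for further cases it may hold less often.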